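How far along its path does the saddle point lie for `N#CC[C:7]1=[CH:2][C@H:1]2CC[C@@H:8]1[C:9]2=[O:3]>>N#CC[C:7]1=[CH:8]CC[CH:1]=[CH:2]1.[C-:9]#[O+:3]`, and where does that stand among steps of its kind?

Two bonds have to break, C1-C9 and C8-C9, and every bond that is made joins atoms already bonded to each other in the reactant. As drawn, from left to right, this step is a cheletropic loss of carbon monoxide from a cyclic ketone to a diene.

Take the reactant, `N#CC[C:7]1=[CH:2][C@H:1]2CC[C@@H:8]1[C:9]2=[O:3]`, atom by atom. C9 is the ketone carbon, double-bonded to O3, and its two carbon neighbours are C1 and C8. C1 and C8 are the two bridgeheads of a bicyclic skeleton, each bearing one hydrogen. Three bridges join them: C9 alone; C2 and C7, which carry the carbon-carbon double bond; and a pair of methylene groups. Leave C9 aside and a six-membered ring remains, made of C1, C2, C7, C8 and the two methylene carbons.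

Now the groups at the reacting atoms. C2 bears one hydrogen. C7 bears the one substituent of this step, a cyanomethyl group: a methylene carbon joined to a cyano group. C7 stands next to C8, and C2 stands next to C1. The two breaking bonds therefore start from different surroundings: C8-C9 from the bridgehead beside the substituted alkene carbon, C1-C9 from the bridgehead beside the alkene carbon that bears hydrogen. On its other side, each bridgehead has a methylene group as its neighbour.

Then look at the right-hand side. C9 leaves with O3 as carbon monoxide, `[C-:9]#[O+:3]`, drawn with a negative formal charge on C9 and a positive one on O3. The C9-O3 double bond of the ketone has become a triple bond. The six-membered ring remains as `N#CC[C:7]1=[CH:8]CC[CH:1]=[CH:2]1`. In that ring, C1-C2 rises to a double bond, C7-C8 rises to a double bond, and C2-C7 drops to a single bond. The diene thus runs C1, C2, C7, C8, with C1 and C8 as its two ends, each still bearing its hydrogen. The cyanomethyl group stays on C7, an inner carbon of the diene, and the two methylene groups link the ends of the diene.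

At B3LYP-D3(BJ)/def2-SVP in the gas phase: electronic energies, counted from the minimum at the reactant end of the path; a bond's progress is the share made of its change in Wiberg bond order between the path's two ends. 34.2 kcal/mol up to the saddle point, +6.2 kcal/mol from end to end of the path. The saddle point has C1-C9 at 2.12 Å (bond order 0.39) and C8-C9 at 2.07 Å (bond order 0.41). At the saddle point the two breaking bonds have come 56% of their way on the mean; its class, 333 steps computed alike, has a median of 58%, with eight of ten from 56% to 60%: this step lies at the lower edge of that span, within a point of its end. These steps split at their median reaction energy, +28.4 kcal/mol: the less uphill half has its saddle points at a median of 57%, the other half at 58%: within a point of each other: in this class the two halves do not part; this step is of the less uphill half. Beside two other classes computed alike, from the most downhill on, each with its median reaction energy and the median of how far the bonds have come at its saddle points: 145 steps of the kind a 1,3-dipolar cycloaddition of an azide to an alkyne: -66.6 kcal/mol, 22%; 251 steps of the kind a [2+2] cycloaddition of two ketenes to a 4-alkylidene beta-lactone (the diketene type): -30.8 kcal/mol, 33%; this step's own class, 333 steps: +28.4 kcal/mol, 58%. A next step of this step's class has 2 points to allow for around the class's median: eight of ten or more of its steps keep within that.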